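`COC[C:2][F:9].CC[SiH3:3]`

How far has C2 got into the silicon-hydrogen bond by the time this step reaches its saddle point? Let us put the structures on the board: `COC[C:2][F:9].CC[SiH3:3]>>CC[SiH2:3][C@@H:2](COC)[F:9]`. As drawn, from left to right, this step is an insertion of a singlet carbene into the Si-H bond of a hydrosilane. Partner A is `COC[C:2][F:9]`, which bears C2 and F9, and partner B is `CC[SiH3:3]`, which bears Si3 and H3.

We read the left side. C2 has two bonds as drawn: one to F9 and one to a methylene group, and that methylene group bears a methoxy group. Si3 carries an ethyl group and three hydrogens, and H3 is one of these. On the right, C2 holds F9, the methylene group, Si3 and the former H3. So we write down the changes: C2-Si3 forms, C2-H3 forms, Si3-H3 breaks. Both new bonds meet at C2.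

Some questions now stand open. How long are these bonds at the saddle point? How far has each one come? Which partner gives electrons to the other? What does the step cost, and where does it end?

We start with the lengths. The optimised structure has 2.59 Å for C2-Si3 and 2.06 Å for C2-H3 and 1.51 Å for Si3-H3 at the transition state. Where do these distances begin and end? The path opens with Si3-H3 at 1.50 Å at the reactant end of the path. At its other end we read C2-Si3 at 1.92 Å at the product end of the path and C2-H3 at 1.11 Å.

Next we follow each bond along the path, and we fix our measure: by bond order is meant the Wiberg bond order in the IAO basis, by charge the IAO charge, at B3LYP-D3(BJ)/def2-SVP. In the calculation, C2-Si3 has made 20% of its change in bond order at the transition state, C2-H3 has made 12% of its change in bond order, and Si3-H3 has made 13% of its change in bond order. For the two new bonds, the bond order of C2-Si3 at the transition state, 0.21, is larger than that of C2-H3, 0.12. At the transition state, Si3-H3 and C2-H3 are about equally far along. The three forming and breaking bonds have made 15% of their change in bond order on average at the transition state, and the transition state is early. We also look at the bond from C2 to F9. Here the saddle point carries a bond order of 1.15 for C2-F9 at the transition state.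

Now the electrons. Among the frontier orbitals, the gap from the HOMO of partner A to the LUMO of partner B at B3LYP-D3(BJ)/def2-SVP, 7.3 eV, is larger than the gap from the HOMO of partner B to the LUMO of partner A at B3LYP-D3(BJ)/def2-SVP, 6.3 eV. At the saddle point the calculation finds a net charge of -0.02 e on partner A at the transition state and a net charge of 0.02 e on partner B at the transition state.

We turn to energies, and we agree on the convention: unless the sentence names something else, read every energy as electronic energy at B3LYP-D3(BJ)/def2-TZVP on geometries from B3LYP-D3(BJ)/def2-SVP in the gas phase and every barrier as measured from the separated molecules. What does it cost to bend each partner into shape? Here the electronic distortion energy of partner A at B3LYP-D3(BJ)/def2-SVP in the gas phase, 1.6 kcal/mol, and that of partner B, 1.3 kcal/mol, are about the same. Once bent, the two partners meet with an electronic interaction energy of -4.8 kcal/mol between the two distorted partners at the transition state at B3LYP-D3(BJ)/def2-SVP in the gas phase.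

How high is the saddle point? The calculation places it at a -1.4 kcal/mol barrier at B3LYP-D3(BJ)/def2-TZVP//B3LYP-D3(BJ)/def2-SVP in the gas phase, in electronic energy, above the separated molecules. Beside that we write a 0.9 kcal/mol barrier at B3LYP-D3(BJ)/def2-TZVP//B3LYP-D3(BJ)/def2-SVP in the gas phase, in electronic energy, above the complex of the two partners. Counted from the separated molecules this barrier is negative: the two first bind to a complex 2.3 kcal/mol below them, and the saddle point still lies below where they started. Where does the step end? The right side of the board stands at a reaction energy of -82.7 kcal/mol at B3LYP-D3(BJ)/def2-TZVP//B3LYP-D3(BJ)/def2-SVP in the gas phase, in electronic energy, between the separate, relaxed molecules of the two sides.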